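In `[CH2:7]=[O+:3][O-:5].CCCC[OH:1]>>CCCC[O:1][CH2:7][O:3][OH:5]`, C7 is a methylene end bearing two hydrogens, O1 carries an unbranched butyl chain and H1, and O5 is a terminal oxygen with the formal negative charge. As drawn, from left to right, this step is an addition of the O-H bond of a single water or alcohol molecule across a carbonyl oxide, computed in the gas phase. The left side holds two molecules. The carbonyl oxide `[CH2:7]=[O+:3][O-:5]` has C7 doubly bonded to O3, which bears the formal positive charge and is singly bonded to O5. The alcohol `CCCC[OH:1]` is butanol. The right side holds one molecule, the hydroperoxide `CCCC[O:1][CH2:7][O:3][OH:5]`, which carries no formal charges. In it, C7-O1 is a new bond and O5-H1 is a new bond, while O1-H1 is gone: H1 passes from O1 to O5. C7-O3 drops to a single bond. C7 now bears two oxygens, O1 and O3. The comparison is of electronic energies in the gas phase; by reaction energy is meant the difference between the separate, relaxed molecules of the two sides; only the level of the energy changes: the geometries are those of B3LYP-D3(BJ)/def2-SVP. This step's reaction energy reads -57.9 kcal/mol at M06-2X/def2-TZVP and -56.1 kcal/mol at ωB97M-V/def2-TZVP; the shift is +1.8 kcal/mol. Over 95 counted steps of this class, the median shift is +1.6 kcal/mol, with eight of ten between +0.5 kcal/mol and +2.2 kcal/mol; this step, one of those counted, lies inside that span. On a further step of the class, add 1.6 kcal/mol to the value at M06-2X/def2-TZVP, and the result estimates its reaction energy at ωB97M-V/def2-TZVP, usually to within 1.1 kcal/mol, as far as that span reaches from the median; such a margin covers the move from one level to the other and says nothing of the error left at the second. Worked on this step, -57.9 kcal/mol plus 1.6 kcal/mol makes -56.3 kcal/mol; the calculation at ωB97M-V/def2-TZVP has -56.1 kcal/mol; 0.2 kcal/mol apart, inside the margin.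

How often such an estimate holds was counted on some computed cases of the class; for further cases it may hold less often.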